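Start with what the drawing of `C[CH2:2][CH:6](C)[N:3]=[CH2:5]` shows. C6 is a carbon that carries a methyl group, the nitrogen N3 and the methylene carbon C2, which belongs to an ethyl group. N3 is doubly bonded to C5, an end carbon with two hydrogens, and H5 is one of them. On the product side stand `C[CH:6]=[N+:3]=[CH-:5]` and `C[CH3:2]`. To get there, C6-C2 breaks and C5-H5 breaks, while C2-H5 forms, so the ethyl group leaves as ethane with a hydrogen taken from C5. In the drawn product C6-N3 rises to a double bond, N3 bears a positive formal charge and C5 a negative one. At the saddle point the reacting atoms form a ring of five atoms.

What has to be known before any height can be quoted? The convention: energies are given in electronic energy at B3LYP-D3(BJ)/def2-SVP in the gas phase, unless something else is named, and a barrier is counted from the minimum at the reactant end of the path.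

How high is the climb at the level where the geometries were found? For this fragmentation the answer is a 78.9 kcal/mol barrier in electronic energy above the minimum at the reactant end of the path at B3LYP-D3(BJ)/def2-SVP in the gas phase. Where does the path end? The calculation finds a reaction energy of 39.4 kcal/mol in electronic energy between the minima at the two ends of the path at B3LYP-D3(BJ)/def2-SVP in the gas phase.

A sceptic now asks how much of that number belongs to the step and how much to the level. How does the barrier come out when the energies are evaluated again elsewhere? One further level yields an 86.2 kcal/mol barrier in electronic energy above the minimum at the reactant end of the path at M06-2X/def2-TZVP//B3LYP-D3(BJ)/def2-SVP in the gas phase. As a shift, going from B3LYP-D3(BJ)/def2-SVP to M06-2X/def2-TZVP//B3LYP-D3(BJ)/def2-SVP, in electronic energy in the gas phase, raises the barrier, counted from the minimum at the reactant end of the path, by 7.3 kcal/mol. The two ends of the path are then separated by a reaction energy of 43.2 kcal/mol in electronic energy between the minima at the two ends of the path at M06-2X/def2-TZVP//B3LYP-D3(BJ)/def2-SVP in the gas phase.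

And the remaining level? Here the saddle point stands at an 86.3 kcal/mol barrier in electronic energy above the minimum at the reactant end of the path at ωB97M-V/def2-TZVP//B3LYP-D3(BJ)/def2-SVP in the gas phase. Alongside it comes a reaction energy of 44.6 kcal/mol in electronic energy between the minima at the two ends of the path at ωB97M-V/def2-TZVP//B3LYP-D3(BJ)/def2-SVP in the gas phase. Set against the starting value, going from B3LYP-D3(BJ)/def2-SVP to ωB97M-V/def2-TZVP//B3LYP-D3(BJ)/def2-SVP, in electronic energy in the gas phase, raises the barrier, counted from the minimum at the reactant end of the path, by 7.4 kcal/mol.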